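The bonds to be made and broken carry their atom labels in this reaction: `C=C/[CH:1]=[N+:6](/C)[O-:5].C[C:2]#[CH:7]>>C=C[C@@H:1]1[N:6](C)[O:5][CH:7]=[C:2]1C`. Two bonds are new, C1-C2 and O5-C7. C1-N6 drops to a single bond and C2-C7 drops to a double bond. No bond is drawn as breaking outright. No atom leaves and nothing else has to be added, so every atom of the two partners ends up in the one product, which is the sort of step a synthetic plan is glad to have.

Take the left-hand molecule, a nitrone. C1 is a carbon with one hydrogen, double-bonded to N6 and carrying a vinyl group. N6 carries a methyl group and the positive charge, and O5, singly bonded to N6, carries the negative charge. The right-hand molecule is propyne: C7 is the terminal carbon with its hydrogen, and C2 is the internal alkyne carbon carrying the methyl group.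

Now read the labels across the arrow. C1 ends up joined to C2, the carbon with the methyl group, and O5 ends up joined to C7, the carbon with the hydrogen. N6 and O5 stay bonded to each other, so a ring of five atoms closes as drawn: C1, N6, O5, C7, C2.

In the product the formal charges on N6 and O5 are gone, and N6 is a neutral ring nitrogen with its methyl group. C1 is a stereocentre with four single bonds, one of them to the vinyl group. The double bond between C2 and C7 lies in the ring, with the methyl group on C2 and the hydrogen on C7. The double bond of the vinyl group stands unchanged on both sides of the arrow.

Both new bonds belong to one step, and at its saddle point the reacting atoms form a ring of five atoms. How high is that saddle point?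

Each number in a solvent rests on single points at the gas-phase geometries, in electronic energy at B3LYP-D3(BJ)/def2-SVP, and is set against the gas phase; the barrier is counted from the complex of the two partners; up to 0.5 kcal/mol counts as about the same. The calculation finds a barrier of 18.6 kcal/mol in the gas phase. In the conductor-like model acetonitrile raises the barrier by 2.5 kcal/mol and toluene raises it by 1.4 kcal/mol. In SMD acetonitrile raises the barrier by 2.6 kcal/mol and toluene raises it by 1.5 kcal/mol. Which of the two continuum models is used, the conductor-like one or SMD, moves the barrier by no more than 0.5 kcal/mol for either solvent. The charges are IAO charges. The labelled atoms are the nitrone carbon C1, its nitrogen N6 and its oxygen O5, and the two alkyne carbons C2 and C7; at them C1-C2 and O5-C7 form, C1-N6 drops to a single bond and C2-C7 drops to a double bond. The labelled atoms bear 0.29 e less charge, whatever its sign, at the transition state than at the reactant end of the path. In every 100 steps computed alike whose labelled atoms bear over 0.10 e less charge, signs aside, at the transition state, acetonitrile in the conductor-like model lowers the barrier in 31, raises it in 33 and leaves it about the same in 36: this step belongs to the 33 with the higher barrier; in SMD acetonitrile raises this step's barrier.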